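I look at the two drawings before anything else. The methyl member is `C[O:7][N:1](O)[O:3][CH2:5]C` and the hydroxy member is `C[O:7][N:1](O)[O:3][CH2:5]O`. In both, N1 carries three oxygens: O3, O7 and a hydroxy oxygen that keeps its place. O7 bears a methyl group. O3 bears the methylene carbon C5. The one group that varies sits directly on C5, an atom that gives up one bond and takes up another.

I write the step out: `C[O:7][N:1](O)[O:3][CH2:5]C>>C[O:7][CH2:5]C.O[N:1]=[O:3]`. C5-O7 forms. C5-O3 breaks. N1-O7 breaks. The four reacting atoms N1, O3, C5 and O7 make a four-membered ring at the saddle point. The products are an ether and `O=NO`.

What would one expect from the drawings alone? The forecaster pictured C5 at the saddle point as partly detached from one oxygen and only partly attached to the other, and it reasoned that C5 would carry positive charge there. The forecaster argued that a lone pair of the hydroxy oxygen could feed that carbon directly. A methyl group, it thought, would help much more weakly. The forecaster judged the extra stabilisation of the hydroxy reactant to be a secondary matter. The forecaster concluded that the hydroxy member should have the lower barrier, and it guessed a size for the gap between the two.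

Now I need energies, and I fix the convention: energies are given in electronic energy at B3LYP-D3/TZVP in the gas phase, unless something else is named, and a barrier is counted from the reactant as the data set optimised it on its own. The energies are the RGD1 data set's own, at B3LYP-D3/TZVP; the set assigned each saddle point to its reaction with a trained classifier and reports no path followed from any of them at a DFT level; bond orders and charges are ours, at B3LYP-D3(BJ)/def2-SVP on the data set's geometries.

On which member comes out below: the blind forecast that the hydroxy member would have the lower barrier holds: the barrier in electronic energy at B3LYP-D3/TZVP in the gas phase (above the reactant as the data set optimised it on its own) for the hydroxy member, 48.0 kcal/mol, is lower than that for the methyl member, 55.9 kcal/mol. For the difference the calculation gives this much: the barrier in electronic energy at B3LYP-D3/TZVP in the gas phase (above the reactant as the data set optimised it on its own) of the hydroxy member lies 7.9 kcal/mol below that of the methyl member. On the size of the gap: the blind forecast of 4.0 kcal/mol for the gap by which the hydroxy member would lie below the other, both barriers taken in electronic energy at B3LYP-D3/TZVP in the gas phase (above the reactant as the data set optimised it on its own), came out 3.9 kcal/mol too small.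

Next I look at where the step comes out on the product side. The calculation finds that the reaction energy in electronic energy at B3LYP-D3/TZVP in the gas phase (between the molecules of the two sides, each as the data set optimised it on its own) for the methyl member, -27.5 kcal/mol, and that for the hydroxy member, -26.6 kcal/mol, are about the same.

I turn to the two saddle points, and I note the scheme: the charges are IAO charges and the bond orders are of Wiberg's kind, in the IAO basis, at B3LYP-D3(BJ)/def2-SVP on the data set's geometries. The varied group stands on C5. I ask about C5-O3 in the methyl member: at the transition state of the methyl member, C5-O7 is less advanced than C5-O3, and C5-O3 is further along than N1-O7 at the transition state of the methyl member. For the remaining pair the calculation finds that C5-O7 and N1-O7 are about equally far along at the transition state of the methyl member. Now the hydroxy member: C5-O3 is further along than C5-O7 at the transition state of the hydroxy member, and at the transition state of the hydroxy member, C5-O3 is further along than N1-O7. Its remaining pair: at the transition state of the hydroxy member, N1-O7 and C5-O7 are about equally far along.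

How evenly do the bonds change? The calculation finds that the synchronicity at the transition state of the hydroxy member, 0.61, is smaller than that at the transition state of the methyl member, 0.75. I note what the pair shares: the two members are about the same in the mean share of their change in bond order that the three forming and breaking bonds have made and the charge on N1, all at the transition state.

Then the charges. On the carbon that bears the varied group, the charge on C5 at the transition state of the methyl member, -0.08 e, is more negative than that at the transition state of the hydroxy member, 0.09 e. By these IAO charges, the forecaster's guess that C5 would carry positive charge holds for the hydroxy member but not for the methyl member. On the oxygen that C5 takes up, the charge on O7 at the transition state of the hydroxy member, -0.35 e, is more negative than that at the transition state of the methyl member, -0.32 e. On the oxygen that C5 gives up, the charge on O3 at the transition state of the methyl member, -0.42 e, is more positive than that at the transition state of the hydroxy member, -0.49 e.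

Which charge goes with the barrier in this pair? In this pair the lower barrier in electronic energy at B3LYP-D3/TZVP in the gas phase goes with the more negative charge on O3 at the transition state.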